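Question: for the step `CC(=O)[C:9]([CH:4]=[CH2:5])=[CH2:6].FC(F)[CH:1]=[O:8]>>CC(=O)[C:9]1=[CH:4][CH2:5][C@@H:1](C(F)F)[O:8][CH2:6]1`, which bonds change, how high is the barrier, and how far does that number differ from level to level?

Two bonds form, C5-C1 and C6-O8, and no bond breaks as drawn. C5-C4 drops to a single bond, C9-C6 drops to a single bond, and C1-O8 drops to a single bond, while C4-C9 rises to a double bond. The structures show where this happens. The diene `[CH2:5]=[CH:4][C:9](=[CH2:6])C(C)=O` carries an acetyl group on C9, and its two ends are the methylene carbons C5 and C6. The aldehyde `[O:8]=[CH:1]C(F)F` carries a difluoromethyl group on C1, and its oxygen is O8. C5 joins C1 and C6 joins O8, so a ring closes. The product `CC(=O)[C:9]1=[CH:4][CH2:5][C@@H:1](C(F)F)[O:8][CH2:6]1` is a ring of six atoms that holds O8, with the acetyl group still on C9 and the difluoromethyl group still on C1.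

The step drawn here, read from left to right, is a hetero-Diels-Alder reaction of a diene with a heterodienophile.

The saddle point and the minima on both sides were optimised at B3LYP-D3(BJ)/def2-SVP, and every other level here is a single point on those structures. At the saddle point the reacting atoms form a ring of six atoms, and the shape is exo, with difluoromethyl as the reference group.

How high is this saddle point, and what reaction energy goes with it? The level is B3LYP-D3(BJ)/def2-SVP in the gas phase, the energies are given in electronic energy and a barrier is counted from the separated molecules, unless something else is named. The calculation gives an 8.5 kcal/mol barrier above the separated molecules, in electronic energy at B3LYP-D3(BJ)/def2-SVP in the gas phase. For the step as a whole it gives a -39.4 kcal/mol reaction energy between the separate, relaxed molecules of the two sides, in electronic energy at B3LYP-D3(BJ)/def2-SVP in the gas phase.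

What happens to these two numbers on another functional with the same basis set? The single point at PBE0-D3(BJ)/def2-SVP answers that for this step. Its barrier comes out as a 6.6 kcal/mol barrier above the separated molecules, in electronic energy at PBE0-D3(BJ)/def2-SVP//B3LYP-D3(BJ)/def2-SVP in the gas phase. Set against B3LYP-D3(BJ)/def2-SVP, PBE0-D3(BJ)/def2-SVP//B3LYP-D3(BJ)/def2-SVP lowers the barrier, counted from the separated molecules, by 1.9 kcal/mol; both barriers are in electronic energy in the gas phase. Its figure for the whole step is a -48.5 kcal/mol reaction energy between the separate, relaxed molecules of the two sides, in electronic energy at PBE0-D3(BJ)/def2-SVP//B3LYP-D3(BJ)/def2-SVP in the gas phase.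

The remaining level brings a different functional and a different basis set at once. What does it make of the saddle point? On these structures ωB97X-D/def2-TZVP yields a 16.6 kcal/mol barrier above the separated molecules, in electronic energy at ωB97X-D/def2-TZVP//B3LYP-D3(BJ)/def2-SVP in the gas phase. Set against B3LYP-D3(BJ)/def2-SVP, ωB97X-D/def2-TZVP//B3LYP-D3(BJ)/def2-SVP raises the barrier, counted from the separated molecules, by 8.1 kcal/mol; both barriers are in electronic energy in the gas phase. For the step as a whole, the last entry is a -38.0 kcal/mol reaction energy between the separate, relaxed molecules of the two sides, in electronic energy at ωB97X-D/def2-TZVP//B3LYP-D3(BJ)/def2-SVP in the gas phase.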